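`FC(F)[C:9]1=[CH:10][CH2:5][CH:7]=[CH:2][CH2:6]1`

The difluoromethyl group sits on C9, a ring carbon bonded directly to C6, and C6 carries H6. C10 stands between C9 and C5, and C5 carries H5. C5 and C6 are the two saturated carbons of the six-membered ring, three bonds apart along either side of it, and each has a double bond on both flanks: C9-C10 and C2-C7 are the double bonds of the ring. The step as drawn is `FC(F)[C:9]1=[CH:10][CH2:5][CH:7]=[CH:2][CH2:6]1>>FC(F)[c:9]1[cH:10][cH:5][cH:7][cH:2][cH:6]1.[H][H]`. The step drawn here, read from left to right, is a loss of dihydrogen from a cyclohexa-1,4-diene to an arene. Two bonds break, H5-C5 and C6-H6, and one forms, H5-H6. C5-C10, C5-C7, C9-C6 and C6-C2 gain double-bond character.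

The forecaster pictured H5 and H6 departing together and bonding to each other as the ring became the arene. It reasoned that two strong carbon-hydrogen bonds would have to be largely broken before the new bond and the gain of the arene ring developed. It also expected a cost from bringing two hydrogens on opposite ring carbons into bonding distance. The forecaster expected the difluoromethyl group to matter little to either the barrier or the reaction energy. For the balance of the whole step, the forecaster reasoned that the gain from the arene ring would be paid for by turning two carbon-hydrogen bonds into one hydrogen-hydrogen bond and an extra ring pi bond. It expected that balance to lie close to thermoneutral and slightly uphill.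

Unless something else is named, an energy here is an electronic energy at ωB97M-V/def2-TZVP on geometries from B3LYP-D3(BJ)/def2-SVP in the gas phase, and a barrier is counted from the reactant at its lowest located minimum. The calculation finds a 51.2 kcal/mol barrier in electronic energy above the reactant at its lowest located minimum at ωB97M-V/def2-TZVP//B3LYP-D3(BJ)/def2-SVP in the gas phase. The blind forecast of 47.0 kcal/mol for the barrier in electronic energy above the reactant at its lowest located minimum at ωB97M-V/def2-TZVP//B3LYP-D3(BJ)/def2-SVP in the gas phase came out 4.2 kcal/mol too low.

The next entry on the ladder of energies is a 46.7 kcal/mol barrier in electronic energy with zero-point energy above the reactant at its lowest located minimum at ωB97M-V/def2-TZVP//B3LYP-D3(BJ)/def2-SVP in the gas phase. The enthalpy of activation is the difference in enthalpy between the transition state and the reactant. For this quantity the saddle point stands at a 46.2 kcal/mol barrier in enthalpy above the reactant at its lowest located minimum at ωB97M-V/def2-TZVP//B3LYP-D3(BJ)/def2-SVP in the gas phase. Free energy enters with a 47.1 kcal/mol barrier in free energy (harmonic, 1 atm) above the reactant at its lowest located minimum at ωB97M-V/def2-TZVP//B3LYP-D3(BJ)/def2-SVP in the gas phase. The treatment of the low modes gives a 47.2 kcal/mol barrier in free energy (low modes after Grimme, 1 atm) above the reactant at its lowest located minimum at ωB97M-V/def2-TZVP//B3LYP-D3(BJ)/def2-SVP in the gas phase. The other standard state yields a 47.1 kcal/mol barrier in free energy (harmonic, 1 M) above the reactant at its lowest located minimum at ωB97M-V/def2-TZVP//B3LYP-D3(BJ)/def2-SVP in the gas phase. The final entry is a 47.2 kcal/mol barrier in free energy (low modes after Grimme, 1 M) above the reactant at its lowest located minimum at ωB97M-V/def2-TZVP//B3LYP-D3(BJ)/def2-SVP in the gas phase.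

Another starting point enters with a 51.2 kcal/mol barrier in electronic energy above the minimum at the reactant end of the path at ωB97M-V/def2-TZVP//B3LYP-D3(BJ)/def2-SVP in the gas phase.

What remains is where the step leads. The path shows a -0.7 kcal/mol reaction energy in electronic energy between the minima at the two ends of the path at B3LYP-D3(BJ)/def2-SVP in the gas phase. It also shows a 2.8 kcal/mol reaction energy in electronic energy between the minima at the two ends of the path at ωB97M-V/def2-TZVP//B3LYP-D3(BJ)/def2-SVP in the gas phase. The calculation has a 3.5 kcal/mol reaction energy in electronic energy between the separate, relaxed molecules of the two sides at ωB97M-V/def2-TZVP//B3LYP-D3(BJ)/def2-SVP in the gas phase. For the energy of the whole step, the blind forecast of 2.0 kcal/mol for the reaction energy in electronic energy between the separate, relaxed molecules of the two sides at ωB97M-V/def2-TZVP//B3LYP-D3(BJ)/def2-SVP in the gas phase came out 1.5 kcal/mol too low, which counts as a hit.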